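`C[S-:4].N#Cc1ccc([CH2:9][Br:1])cc1`

The forecaster thought at once of a backside displacement at the benzylic carbon. It reasoned that the sulfur anion would come in at C9 from the side opposite the bromine. The forecaster pictured the leaving group departing in the same motion.

On the barrier, the forecaster argued that a polarizable sulfur anion should be a very good attacker at carbon and that bromide should leave readily. The forecaster reasoned that the ring next to C9 would spread the density building up at the saddle point. It thought that the para cyano group would take up some of that density through the ring, so the climb should come out somewhat reduced. The forecaster assumed that the polar medium would steady the anion at the start, which should push the climb back up. The barrier it expected was counted from the encounter complex.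

On geometry, the forecaster reasoned that sulfur is large, so the forming contact should still stand well beyond the length of the finished bond. The breaking bond was expected to be clearly stretched from its starting value. The forecaster concluded that a strong attacker paired with a good leaving group should give a transition state balanced in bond orders, and it guessed central as the position.

Now the structures as drawn, for my own bookkeeping: `C[S-:4].N#Cc1ccc([CH2:9][Br:1])cc1>>C[S:4][CH2:9]c1ccc(C#N)cc1.[Br-:1]`. For names, partner A is `C[S-:4]`, which bears S4, and partner B is `N#Cc1ccc([CH2:9][Br:1])cc1`, which bears Br1 and C9. S4-C9 forms and C9-Br1 breaks; nothing else on the skeleton is redrawn, and the negative formal charge moves from sulfur to bromine.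

Geometry at the saddle point comes next. The optimised structure has S4-C9 at 2.86 Å at the transition state, against S4-C9 at 1.84 Å at the product end of the path. Concerning that distance, the blind forecast of 2.52 Å for S4-C9 at the transition state was 0.34 Å too short. For the other bond the calculation finds C9-Br1 at 2.29 Å, to be set beside C9-Br1 at 2.01 Å at the reactant end of the path. The blind forecast of 2.42 Å for C9-Br1 at the transition state was 0.13 Å too long, which counts as a hit. The three reacting atoms make an angle S4-C9-Br1 of 168° at the transition state.

How much bonding has changed by then? A convention to note: charges are IAO charges and bond orders are Wiberg bond orders in the IAO basis, at B3LYP-D3(BJ)/ma-def2-SVP (with p functions on hydrogen). The saddle point carries an S4-C9 bond order of 0.22 at the transition state and a C9-Br1 bond order of 0.60. As shares of the whole change, S4-C9 has made 22% of its change in bond order, and C9-Br1 has made 34% of its change in bond order. Also worth keeping: on average the two forming and breaking bonds stand at 28% of their change in bond order. As to where the saddle point lies along the path, the blind forecast that the transition state would be central does not hold: the saddle point is early.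

The charges tell where the electrons have gone. Sulfur goes from a charge of -0.90 e on S4 at the reactant end of the path to a charge of -0.66 e on S4 at the transition state. Bromine goes from a charge of -0.14 e on Br1 at the reactant end of the path to a charge of -0.45 e on Br1 at the transition state. Counted per molecule, partner A has given up 0.27 e of charge at the transition state.

Energies last. Convention for these notes: barriers are counted from the complex of the two partners; the geometries were optimised in that medium too; unless something else is named they are given in electronic energy, in a conductor-like polarizable continuum model of acetonitrile, at ωB97X-D/def2-TZVP//B3LYP-D3(BJ)/ma-def2-SVP (with p functions on hydrogen). Between the two ends of the path there is a reaction energy of -40.4 kcal/mol in electronic energy between the minima at the two ends of the path at ωB97X-D/def2-TZVP//B3LYP-D3(BJ)/ma-def2-SVP (with p functions on hydrogen) in a conductor-like polarizable continuum model of acetonitrile. The climb to the saddle point comes out as a barrier of 8.4 kcal/mol in electronic energy above the complex of the two partners at ωB97X-D/def2-TZVP//B3LYP-D3(BJ)/ma-def2-SVP (with p functions on hydrogen) in a conductor-like polarizable continuum model of acetonitrile. Set against this number, the blind forecast of 11.0 kcal/mol for the barrier in electronic energy above the complex of the two partners at ωB97X-D/def2-TZVP//B3LYP-D3(BJ)/ma-def2-SVP (with p functions on hydrogen) in a conductor-like polarizable continuum model of acetonitrile was 2.6 kcal/mol too high.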